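`F[C:6]F.CCC(=O)[C:8](C)=[CH2:1]`

Reading the drawing. C6 carries two fluorines and nothing else. C1 is a bare methylene end. C8 carries a methyl group and a ketone carbonyl, and an ethyl group completes that ketone. C1 and C8 share the double bond. As drawn: `F[C:6]F.CCC(=O)[C:8](C)=[CH2:1]>>CCC(=O)[C@:8]1(C)[C:6](F)(F)[CH2:1]1`. As drawn, from left to right, this step is an addition of a singlet carbene to an alkene (cyclopropanation). Two bonds form, C6-C1 and C6-C8, and C1-C8 drops to a single bond. The product as drawn holds a three-membered ring. The ketone is drawn alike on both sides. In the transition state looked at here, the ketone carbonyl is s-trans to the reacting C1-C8 double bond.

What would one expect from the structures alone? The forecaster reasoned that the fluorine lone pairs would donate into the empty orbital on C6 and stabilise the carbene. It reasoned that the ketone would deactivate the alkene toward an electrophile. The methyl group on C8 was thought to push some electron density back. The forecaster concluded that a barrier should remain above the complex. The forecaster reasoned that C1, with no substituent, should be easier for C6 to reach than C8 with its two groups. It expected C6-C1 to change before C6-C8. The forecaster expected a central transition state. It assumed no intermediate and expected a path in one stage.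

Now the conventions for everything below. The level is B3LYP-D3(BJ)/def2-SVP in the gas phase and the energies are given in electronic energy, unless something else is named; a barrier is counted from the complex of the two partners. The bond orders are of Wiberg's kind, in the IAO basis and the charges are IAO charges.

Take C6-C1 and C6-C8 partway up the climb: at 25% of the stretch of the path in which the bonds change the electronic energy at B3LYP-D3(BJ)/def2-SVP in the gas phase is 3.0 kcal/mol above the complex of the two partners, with C6-C1 at 2.22 Å (bond order 0.26), C6-C8 at 2.73 Å (0.17).

Where does the transition state lie? The transition state lies at 35% of the stretch of the path in which the bonds change. As for its position, the blind forecast that the transition state would be central does not hold: the two forming bonds have made 35% of their change in bond order at the transition state, on average: by that measure (under 40% early, over 60% late) it is early; where it lies on the way, in per cent of the stretch, is another measure.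

How high is that saddle point? The calculation has a barrier of 10.2 kcal/mol in electronic energy above the complex of the two partners at ωB97M-V/def2-TZVP//B3LYP-D3(BJ)/def2-SVP in the gas phase. Beside it stands a barrier of 3.6 kcal/mol in electronic energy above the complex of the two partners at B3LYP-D3(BJ)/def2-SVP in the gas phase. The blind forecast of 13.0 kcal/mol for the barrier in electronic energy above the complex of the two partners at B3LYP-D3(BJ)/def2-SVP in the gas phase was 9.4 kcal/mol too high.

Do C6-C1 and C6-C8 change together or one after the other? C6-C1 is half changed at 40% of the stretch of the path in which the bonds change, and C6-C8 is half changed at 55% of that stretch. On the sequence, the blind forecast that C6-C1 would change before C6-C8 along the path has the numbers leaning in its favour: they put C6-C1 ahead, though not by enough on every measure for a firm call. The forecast that the path would run in one stage holds: the path runs in one stage.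

Past the saddle point, look at C6-C1 and C6-C8 again: at 98% of the stretch of the path in which the bonds change the electronic energy at B3LYP-D3(BJ)/def2-SVP in the gas phase is 36.1 kcal/mol below the complex of the two partners, with C6-C1 at 1.46 Å (bond order 1.01), C6-C8 at 1.74 Å (0.78).

The point at 98% of that stretch is not the path's end: its energy stands 12.6 kcal/mol above the minimum at the product end of the path. The calculation gives a reaction energy in electronic energy between the minima at the two ends of the path at B3LYP-D3(BJ)/def2-SVP in the gas phase that comes to -48.7 kcal/mol.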